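`C[C:4]1([C:6](=O)c2cccnc2)[CH:2]=[CH:8][CH:3]=[CH:5]1`

The ring carbon C4 carries two groups: a methyl group and the carbonyl carbon C6, which bears a pyridine ring. Next to C4 stands C2, a ring carbon with one hydrogen and a double bond to C8. The reaction as drawn is `C[C:4]1([C:6](=O)c2cccnc2)[CH:2]=[CH:8][CH:3]=[CH:5]1>>C[C:4]1=[CH:5][CH:3]=[CH:8][C@H:2]1[C:6](=O)c1cccnc1`.

As drawn, from left to right, this step is a [1,5]-sigmatropic shift of an acyl group around a cyclopentadiene ring.

What has to change? C6-C4 breaks and C6-C2 forms in the same step. In the drawing, C4-C5 rises to a double bond and C8-C3 rises to a double bond. C2-C8 drops to a single bond and C3-C5 drops to a single bond.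

How high should the barrier be? The forecaster reasoned that C6 could bridge C4 and C2 in the transition state. It thought the empty pi-type orbital of the carbonyl carbon would interact with the allylic fragment. It expected the pyridine ring to strengthen this effect. The forecaster assumed that the methyl group on C4 would help the departure. It concluded that the barrier should lie well below that of an alkyl or hydrogen shift.

Where should the step end? The forecaster reasoned that both sides keep the acyl group on a saturated ring carbon. It expected the methyl group on a ring double bond to give a more substituted and somewhat stabilized diene. The forecaster thought the loss of the quaternary centre would favour the product too. It concluded that the step should run gently downhill.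

Now the calculation. What follows is electronic energy at ωB97M-V/def2-TZVP on geometries from B3LYP-D3(BJ)/def2-SVP in the gas phase, with each barrier counted from the reactant at its lowest located minimum, wherever nothing else is named.

The step faces a barrier that comes to 30.0 kcal/mol above the reactant at its lowest located minimum, in electronic energy at ωB97M-V/def2-TZVP//B3LYP-D3(BJ)/def2-SVP in the gas phase. The blind forecast of 21.0 kcal/mol for the barrier in electronic energy above the reactant at its lowest located minimum at ωB97M-V/def2-TZVP//B3LYP-D3(BJ)/def2-SVP in the gas phase proved 9.0 kcal/mol too low.

From where is this barrier counted? The path offers a second zero, which yields a barrier that comes to 26.8 kcal/mol above the minimum at the reactant end of the path, in electronic energy at ωB97M-V/def2-TZVP//B3LYP-D3(BJ)/def2-SVP in the gas phase.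

What do other levels make of the same saddle point? One set of structures, the saddle point and the minima on both sides as optimised at B3LYP-D3(BJ)/def2-SVP, gives a barrier in electronic energy above the reactant at its lowest located minimum in the gas phase of 26.8 kcal/mol at B3LYP-D3(BJ)/def2-SVP, 29.1 kcal/mol at M06-2X/6-311+G(d,p), 28.8 kcal/mol at M06-2X/def2-TZVP and 30.0 kcal/mol at ωB97M-V/def2-TZVP. Against the geometry's own level, from B3LYP-D3(BJ)/def2-SVP to M06-2X/6-311+G(d,p)//B3LYP-D3(BJ)/def2-SVP the barrier, counted from the reactant at its lowest located minimum, rises by 2.3 kcal/mol; both barriers are in electronic energy in the gas phase. In the same comparison, from B3LYP-D3(BJ)/def2-SVP to M06-2X/def2-TZVP//B3LYP-D3(BJ)/def2-SVP the barrier, counted from the reactant at its lowest located minimum, rises by 2.0 kcal/mol; both barriers are in electronic energy in the gas phase.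

Where does the step lead? The path closes on a -4.3 kcal/mol reaction energy between the minima at the two ends of the path, in electronic energy at ωB97M-V/def2-TZVP//B3LYP-D3(BJ)/def2-SVP in the gas phase. It also shows a -5.6 kcal/mol reaction energy between the minima at the two ends of the path, in electronic energy at B3LYP-D3(BJ)/def2-SVP in the gas phase. The step carries a -3.7 kcal/mol reaction energy between the reactant and the product, each at its lowest located minimum, in electronic energy at ωB97M-V/def2-TZVP//B3LYP-D3(BJ)/def2-SVP in the gas phase. The blind forecast of -4.0 kcal/mol for the reaction energy in electronic energy between the reactant and the product, each at its lowest located minimum at ωB97M-V/def2-TZVP//B3LYP-D3(BJ)/def2-SVP in the gas phase proved 0.3 kcal/mol too low, which counts as a hit.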